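When `C[CH:1]=[N+:9]=[N-:6]` meets `CC(C)[C:2]#[C:8]C`, which alkyne carbon ends up bonded to C1, C2 or C8?

That is a good question to take slowly, and the drawings themselves carry us quite a way. In the first molecule, C1 carries a methyl group and a hydrogen and is joined to the central nitrogen N9, which is joined in turn to the terminal nitrogen N6. In the second molecule, C2 and C8 are the two ends of the triple bond: C2 carries the isopropyl group and C8 carries a methyl group. The chain C1, N9, N6 has two ends, C1 and N6, and the triple bond has two ends as well. If each end of the chain bonds to one alkyne carbon, a five-membered ring closes. There are two ways of pairing those ends, and they give two different products.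

Path 1 is this pairing: `C[CH:1]=[N+:9]=[N-:6].CC(C)[C:2]#[C:8]C>>CC(C)[C:2]1=[C:8](C)[C@H:1](C)[N:9]=[N:6]1`. Here C1-C8 forms and N6-C2 forms. In the product, the carbon with the methyl group is bonded to C1, and the carbon with the isopropyl group is bonded to N6.

Path 2 is the other pairing: `C[CH:1]=[N+:9]=[N-:6].CC(C)[C:2]#[C:8]C>>CC(C)[C:2]1=[C:8](C)[N:6]=[N:9][C@@H:1]1C`. Here C1-C2 forms and N6-C8 forms. In this product, the carbon with the isopropyl group is bonded to C1, and the carbon with the methyl group is bonded to N6.

Look at what the two paths share. In each, C1-N9 drops to a single bond, and the triple bond of the alkyne is drawn as a double bond in the ring. The ring atoms are the same; the pairing alone differs.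

That leaves us with three open questions. How far has each new bond come at the transition state? How high is the barrier on each path? And can the calculation separate the two paths at all? One note on the terms for the first of these: bond orders are Wiberg bond orders in the IAO basis, at B3LYP-D3(BJ)/def2-SVP.

Take path 1. At its transition state the reacting atoms form a ring of five atoms, with C1-C8 and N6-C2 as the bonds in the making. The optimised structure has lengths of 2.29 Å for C1-C8 and 2.32 Å for N6-C2 at the transition state of path 1. How far have these bonds come? C1-C8 stands at 28% of its change in bond order, and N6-C2 stands at 23% of its change in bond order.

Now take path 2, whose transition state again has a ring of five atoms, this time with C1-C2 and N6-C8 in the making. The calculation finds lengths of 2.29 Å for C1-C2 and 2.32 Å for N6-C8 at the transition state of path 2. And the progress of these bonds? C1-C2 stands at 29% of its change in bond order, and N6-C8 stands at 22% of its change in bond order.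

Where do these two saddle points stand on their paths? The transition state is early in both paths.

Now we can turn to the energies: here the level is ωB97M-V/def2-TZVP//B3LYP-D3(BJ)/def2-SVP in the gas phase, energies are told in electronic energy and a barrier is measured from the separated molecules, save where something else is named. How high is each barrier? In the calculation, the barrier in electronic energy above the separated molecules at ωB97M-V/def2-TZVP//B3LYP-D3(BJ)/def2-SVP in the gas phase on path 2, 17.3 kcal/mol, and that on path 1, 17.1 kcal/mol, are about the same. What gap is there between them? The barrier in electronic energy above the separated molecules at ωB97M-V/def2-TZVP//B3LYP-D3(BJ)/def2-SVP in the gas phase of path 1 and that of path 2 lie 0.2 kcal/mol apart, which counts as about the same.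

Back to your question, C8 or C2: path 1 and path 2 lie too close to name a winner.

What about the two products? For the ring with C1 bonded to C8, the calculation yields a reaction energy on path 1 of -58.6 kcal/mol in electronic energy between the separate, relaxed molecules of the two sides at ωB97M-V/def2-TZVP//B3LYP-D3(BJ)/def2-SVP in the gas phase. For the ring with C1 bonded to C2, the counterpart is a reaction energy on path 2 of -57.6 kcal/mol in electronic energy between the separate, relaxed molecules of the two sides at ωB97M-V/def2-TZVP//B3LYP-D3(BJ)/def2-SVP in the gas phase.

Last, the barriers again, from the geometry calculation itself: the barrier in electronic energy above the separated molecules at B3LYP-D3(BJ)/def2-SVP in the gas phase on path 2, 14.0 kcal/mol, and that on path 1, 13.9 kcal/mol, are about the same.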